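On seeing `c1c(/[CH:6]=[CH:8]/C(c2cnc(CCC)cn2)=O)c(ccc1)O.[CH:1]1[CH:2]=[CH:5]C[CH:3]=1.FC(F)(c1cc(C(F)(F)F)cc(c1)NC(=S)NC1CCCCC1)F>>c1(O)ccccc1[C@H:6]1[C@@H:8]([C@@H:5]2[CH:2]=[CH:1][C@H:3]1C2)C(c1cnc(cn1)CCC)=O.c1(cc(C(F)(F)F)cc(C(F)(F)F)c1)NC(=S)NC1CCCCC1`, the forecaster thought that the thiourea would not be consumed and that its two nitrogen-hydrogen groups should bind the ketone oxygen. That binding should withdraw electron density from the substrate.

As drawn, the step is a Diels-Alder reaction of an unsaturated carbonyl compound with a thiourea beside it.

The bonds that form are C6-C3 and C8-C5. How long should each be at the saddle point? The forecaster reasoned that the ketone would polarise the alkene and would make C6 the electrophilic end. The diene should attack C6 through C3, and C8 should take up negative charge as an enolate-like centre. Binding of the thiourea to the carbonyl should increase this imbalance. The forecaster expected C6-C3 to be the shorter of the two and C8-C5 to be clearly longer.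

How high should the barrier be? The forecaster reasoned that the aryl group on C6 would lose its conjugation with the alkene and that this would make the substrate less reactive than a simple vinyl ketone. The forecaster argued that the electron-poor heteroaryl ketone and the thiourea should offset part of that penalty. The cyclopentadiene should also be a very reactive diene, and the forecaster judged that these effects would partly cancel in the barrier.

What do the energies come to?

The source of energies and structures is a neural network potential named OrbMol v2. The potential mimics ωB97M-V/def2-TZVPD. Energies and geometries both carry a correction from a small network trained on related steps at the potential's target DFT level.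

Gas-phase electronic energy is meant, measured from the starting minimum; in that minimum the molecules lie together as one complex.

The step as a whole comes to a -18.3 kcal/mol reaction energy from start to end of the path, with the products together as one complex. The transition state carries a 17.0 kcal/mol barrier. The blind guess of 15.0 kcal/mol for the barrier turned out 2.0 kcal/mol too low. One arrangement and conformer of the partners was followed, and a lower one is not ruled out.

How far have the bonds changed at the saddle point? As drawn, C8-C6, C3-C1 and C2-C5 drop to single bonds, and C1-C2 becomes a double bond.

The Wiberg bond orders are those of GFN2-xTB.

The alkene of the substrate shows a C8-C6 bond order of 1.37 in the transition state. Within the ring of the cyclopentadiene, the computation returns a C3-C1 bond order of 1.40, a C1-C2 bond order of 1.41 and a C2-C5 bond order of 1.50. The forming bonds stand at a C6-C3 bond order of 0.41 and a C8-C5 bond order of 0.21.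

What remains is the length of those forming bonds. The two finished bonds appear with C6-C3 of length 1.57 Å at the path's product end and C8-C5 measuring 1.58 Å at the product end.

The optimised structure of the saddle point has C6-C3 measuring 2.04 Å at the saddle point, and the guess of 2.08 Å for C6-C3 lay 0.04 Å too long.

For the bond on the other side of the ring, the same structure has C8-C5 of length 2.39 Å in the transition state, and the forecast of 2.60 Å for C8-C5 was 0.21 Å too long. A hydrogen bond that is not drawn joins a hydrogen on nitrogen of the aryl cyclohexyl thiourea to a carbonyl oxygen at all three points. Not drawn is a hydrogen bond at all three points, from another hydrogen on nitrogen of the aryl cyclohexyl thiourea to a carbonyl oxygen. The carbonyl group on the alkene lies under the diene (endo), and the other approach is not told here.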